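Student: How high is the barrier of this step, and how far does the number differ from one level of theory to another?

Tutor: Begin with the bonds that have to be made. In `FC(F)(F)[C:2]([CH:3]=[CH2:5])=[CH2:4].c1coc(C[CH:7]=[O:8])c1>>FC(F)(F)[C:2]1=[CH:3][CH2:5][O:8][C@H:7](Cc2ccco2)[CH2:4]1`, C4-C7 is a new bond that joins a methylene end of the diene to the aldehyde carbon, and C5-O8 is a new bond that joins the other methylene end to the aldehyde oxygen. Other bonds change their drawn order: C4-C2, C3-C5 and C7-O8 each drop to a single bond, and C2-C3 rises to a double bond. The trifluoromethyl group stays on C2. As drawn, the product holds a six-membered ring made of C2, C3, C5, O8, C7 and C4.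

As drawn, from left to right, this step is a hetero-Diels-Alder reaction of a diene with a heterodienophile.

At the saddle point the reacting atoms form a ring of six atoms, and the shape is endo. This saddle point and the minima on both sides were optimised at B3LYP-D3(BJ)/def2-SVP, and every other level here is a single point on those structures. Two questions are open. How high does the saddle point stand above the two molecules? And how far does that number shift when the basis set or the functional is exchanged?

Here the level is B3LYP-D3(BJ)/def2-SVP in the gas phase, energies are told in electronic energy and a barrier is measured from the separated molecules, save where something else is named. The saddle point carries a 16.2 kcal/mol barrier at B3LYP-D3(BJ)/def2-SVP in the gas phase, in electronic energy, above the separated molecules. For the whole step, the calculation arrives at a -31.9 kcal/mol reaction energy at B3LYP-D3(BJ)/def2-SVP in the gas phase, in electronic energy, between the separate, relaxed molecules of the two sides.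

Now keep the functional of the optimisation and exchange the basis set, one at a time. Take B3LYP-D3(BJ)/6-31G(d) to begin with. On the same structures, the saddle point carries a 14.8 kcal/mol barrier at B3LYP-D3(BJ)/6-31G(d)//B3LYP-D3(BJ)/def2-SVP in the gas phase, in electronic energy, above the separated molecules. The whole step comes with a -32.1 kcal/mol reaction energy at B3LYP-D3(BJ)/6-31G(d)//B3LYP-D3(BJ)/def2-SVP in the gas phase, in electronic energy, between the separate, relaxed molecules of the two sides. With B3LYP-D3(BJ)/def2-SVP as the reference, B3LYP-D3(BJ)/6-31G(d)//B3LYP-D3(BJ)/def2-SVP gives a barrier, counted from the separated molecules, that is 1.4 kcal/mol lower, in electronic energy in the gas phase.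

The next basis set gives B3LYP-D3(BJ)/def2-TZVP. Here the saddle point carries a 20.9 kcal/mol barrier at B3LYP-D3(BJ)/def2-TZVP//B3LYP-D3(BJ)/def2-SVP in the gas phase, in electronic energy, above the separated molecules. The whole step comes with a -26.0 kcal/mol reaction energy at B3LYP-D3(BJ)/def2-TZVP//B3LYP-D3(BJ)/def2-SVP in the gas phase, in electronic energy, between the separate, relaxed molecules of the two sides. With B3LYP-D3(BJ)/def2-SVP as the reference, B3LYP-D3(BJ)/def2-TZVP//B3LYP-D3(BJ)/def2-SVP gives a barrier, counted from the separated molecules, that is 4.7 kcal/mol higher, in electronic energy in the gas phase.

One level remains, and it keeps that basis set and brings another functional: ωB97M-V/def2-TZVP. The saddle point now carries a 22.6 kcal/mol barrier at ωB97M-V/def2-TZVP//B3LYP-D3(BJ)/def2-SVP in the gas phase, in electronic energy, above the separated molecules. The whole step comes with a -33.0 kcal/mol reaction energy at ωB97M-V/def2-TZVP//B3LYP-D3(BJ)/def2-SVP in the gas phase, in electronic energy, between the separate, relaxed molecules of the two sides. With B3LYP-D3(BJ)/def2-SVP as the reference, ωB97M-V/def2-TZVP//B3LYP-D3(BJ)/def2-SVP gives a barrier, counted from the separated molecules, that is 6.4 kcal/mol higher, in electronic energy in the gas phase.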